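Notes to self on one ring closure. The forecaster had the structures, the bonds that change, the level, the medium and the questions. It had no number from the calculation, so every figure further down was out of its reach when it wrote.

The reaction as drawn: `CCOc1cc(C)[n:7][c:9]([N:1]=[N+:5]=[N-:3])c1>>CCOc1cc(C)[n:7]2[c:9](c1)[n:1][n:5][n:3]2`. Reading it off, the starting molecule has a six-membered ring with one nitrogen in it. That nitrogen is N7. C9 is the ring carbon next to N7, and it carries the azide group through N1, with N5 in the middle of the chain and N3 at its end. The other ring neighbour of N7 carries the methyl group, and the ethoxy group stands para to N7. Neither the methyl group nor the ethoxy group changes in the drawing. On the right-hand side N3 is bonded to N7. One bond forms, N7-N3, and nothing is drawn as breaking. The product has a five-membered ring of four nitrogens and one carbon, fused to the six-membered ring.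

The step drawn here, read from left to right, is an azide-tetrazole ring closure.

The forecaster pictured the lone pair of N7 adding to N3. It reasoned that the ends of a conjugated chain would join as the azide bends. It argued that the cost should lie mainly in bending the azide and in some lost delocalization in the ring. The new ring should repay part of that cost. The forecaster expected the ethoxy group to feed electron density through the ring to N7. It thought the methyl group would add to this by induction. A more nucleophilic N7 should make the barrier lower. Turning the azide toward N7 should preorganize the two ends for closing. From these costs it reasoned toward one figure for the free-energy barrier. For N7-N3 at the transition state it expected a distance inside van der Waals contact and still clearly longer than the final bond. The forecaster concluded that the transition state would be central.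

Over to the calculation, and the height of the climb. Energies are given in free energy (low modes after Grimme, 1 atm) at ωB97M-V/def2-TZVP//B3LYP-D3(BJ)/def2-SVP in the gas phase and a barrier is counted from the minimum at the reactant end of the path, unless something else is named. The barrier is the thing to settle next. The barrier in free energy (low modes after Grimme, 1 atm) above the minimum at the reactant end of the path in the gas phase, always with the saddle point and the minima on both sides as optimised at B3LYP-D3(BJ)/def2-SVP, comes to 19.5 kcal/mol at B3LYP-D3(BJ)/def2-SVP, 16.9 kcal/mol at B3LYP-D3(BJ)/6-31G(d), 21.7 kcal/mol at M06-2X/6-311+G(d,p), 20.4 kcal/mol at M06-2X/6-31G(d) and 19.3 kcal/mol at ωB97M-V/def2-TZVP. The blind forecast of 21.0 kcal/mol for the barrier in free energy (low modes after Grimme, 1 atm) above the minimum at the reactant end of the path at ωB97M-V/def2-TZVP//B3LYP-D3(BJ)/def2-SVP in the gas phase came out 1.7 kcal/mol too high, which counts as a hit.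

How do the two ends of the step compare? The step as drawn comes with a reaction energy of -3.4 kcal/mol between the minima at the two ends of the path, in free energy (low modes after Grimme, 1 atm) at ωB97M-V/def2-TZVP//B3LYP-D3(BJ)/def2-SVP in the gas phase.

What about a surrounding medium? At B3LYP-D3(BJ)/def2-SVP, in electronic energy, a conductor-like polarizable continuum model of acetonitrile in place of the gas phase lowers the barrier, counted from the minimum at the reactant end of the path, by 1.2 kcal/mol. A second treatment of the same solvent is next: at B3LYP-D3(BJ)/def2-SVP, in electronic energy, the SMD (solvation model based on density) continuum model of acetonitrile in place of the gas phase lowers the barrier, counted from the minimum at the reactant end of the path, by 2.0 kcal/mol. The other solvent gets the same two treatments. At B3LYP-D3(BJ)/def2-SVP, in electronic energy, a conductor-like polarizable continuum model of toluene in place of the gas phase moves the barrier, counted from the minimum at the reactant end of the path, by 0.6 kcal/mol: the two values count as about the same. And with the second one, at B3LYP-D3(BJ)/def2-SVP, in electronic energy, the SMD (solvation model based on density) continuum model of toluene in place of the gas phase lowers the barrier, counted from the minimum at the reactant end of the path, by 1.3 kcal/mol.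

Now the saddle point itself, with the geometry in view. The optimised structure has a single imaginary frequency of 256i cm-1, and it holds N7-N3 at 2.01 Å at the transition state. The forecast of 1.95 Å for N7-N3 came out 0.06 Å too short, which counts as a hit. In the closed ring the calculation has N7-N3 at 1.36 Å at the product end of the path.

Next, how far the bonds have come. By bond order is meant the Wiberg bond order in the IAO basis, by charge the IAO charge, at B3LYP-D3(BJ)/def2-SVP. The saddle point carries an N7-N3 bond order of 0.42 at the transition state, beside a C9-N1 bond order of 1.16 and an N5-N3 bond order of 2.10.

Two nitrogens meet in the new bond, so their charges are worth a line. For N7 the pair is -0.35 e on N7 at the reactant end of the path and -0.22 e on N7 at the transition state. For N3 the pair is -0.14 e on N3 at the reactant end of the path and -0.08 e on N3 at the transition state.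

Last item, the look of the transition state. Along the path the bonds change in one stage. N7-N3 has made 35% of its change in bond order at the transition state. The blind forecast that the transition state would be central does not hold: the transition state is early.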